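The forecaster's first thought on seeing `C[C:5](OC[CH:1]=[CH2:7])([OH:2])[C:4](N)=O` and `C[C:5](OC[CH:1]([C:4](N)=O)[CH3:7])=[O:2]` was of a group transfer around a closed loop of reacting atoms. The drawn structures give the bookkeeping. The carbamoyl carbon C4 sits on C5, the carbon that also carries a methyl group, the hydroxyl oxygen O2 and the allyl ether oxygen. C5-C4 breaks and C1-C4 forms. The hydroxyl hydrogen H2 changes partners as well: O2-H2 breaks and C7-H2 forms. In the product C5 is the carbonyl carbon of an acetate ester, and C7 is a methyl group.

The forecaster reasoned that cutting a carbon-carbon single bond inside such a loop is costly in itself. It thought that the amide carbonyl at C4 would soften this somewhat, and that the hydrogen shift with its new carbonyl group would help too. Carbon transfers of this kind were still expected to cost a good deal more than plain hydrogen shifts, and the forecaster concluded that the barrier should be high. For the geometry, the forecaster argued that C5-C4 should be stretched well past a normal single bond without being gone, since the new carbon-carbon bond would have to form in the same event. The hydrogen transfer was thought to be the easier part, with H2 expected to stand close to midway between O2 and C7. Weighing the gain from the ester carbonyl against the strong bond to be cut, the forecaster judged that the transition state should be central.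

Now to the optimised saddle point, where the reacting atoms C4, C5, O2, H2, C7 and C1 form a ring of six atoms. The hydrogen comes up for inspection at once. Starting from O2-H2 measuring 0.98 Å at the reactant end of the path, the saddle point shows O2-H2 measuring 1.33 Å at the transition state and C7-H2 measuring 1.29 Å. On that carbon-hydrogen distance, the forecast of 1.40 Å for C7-H2 came out 0.11 Å too long, which counts as a hit. The finished methyl group has C7-H2 measuring 1.10 Å at the product end of the path.

The carbon transfer is the other side of the ring. The starting hemiketal has C5-C4 measuring 1.56 Å at the reactant end of the path, and the calculation finds C5-C4 measuring 1.92 Å at the transition state. The forecast of 2.15 Å for C5-C4 came out 0.23 Å too long. The incoming contact is C1-C4 measuring 2.14 Å, on its way to C1-C4 measuring 1.54 Å at the product end of the path.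

Lengths alone say little about how much bonding is left, and a second yardstick helps: by bond order is meant the Wiberg bond order in the IAO basis, by charge the IAO charge, at B3LYP-D3(BJ)/def2-SVP. On this scale O2-H2 stands at 57% of its change in bond order at the transition state, and C7-H2 stands at 53% of its change in bond order. For the two bonds to hydrogen, at the transition state, O2-H2 and C7-H2 are about equally far along. On the carbon side, C5-C4 stands at 47% of its change in bond order at the transition state, while C1-C4 stands at 35% of its change in bond order. Of the two new bonds, at the transition state, C1-C4 is less advanced than C7-H2. The two bonds that only change order appear as C5-O2 with a bond order of 1.36 at the transition state and C1-C7 with a bond order of 1.35. Over the whole ring, the four forming and breaking bonds have made 48% of their change in bond order on average, and the path has a single stage. As to where the saddle point lies along the way, the blind forecast that the transition state would be central holds: the transition state is central.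

What remains is the energy, and a word on conventions belongs here: what follows is electronic energy at ωB97M-V/def2-TZVP on geometries from B3LYP-D3(BJ)/def2-SVP in the gas phase wherever nothing else is named, with each barrier counted from the minimum at the reactant end of the path. The rearrangement comes with a reaction energy of -27.0 kcal/mol in electronic energy between the minima at the two ends of the path at ωB97M-V/def2-TZVP//B3LYP-D3(BJ)/def2-SVP in the gas phase. For the climb, the geometry level itself has a barrier of 64.4 kcal/mol in electronic energy above the minimum at the reactant end of the path at B3LYP-D3(BJ)/def2-SVP in the gas phase. A second functional returns a barrier of 72.0 kcal/mol in electronic energy above the minimum at the reactant end of the path at M06-2X/def2-TZVP//B3LYP-D3(BJ)/def2-SVP in the gas phase. The reference level yields a barrier of 71.0 kcal/mol in electronic energy above the minimum at the reactant end of the path at ωB97M-V/def2-TZVP//B3LYP-D3(BJ)/def2-SVP in the gas phase. Against this figure, the blind forecast of 43.0 kcal/mol for the barrier in electronic energy above the minimum at the reactant end of the path at ωB97M-V/def2-TZVP//B3LYP-D3(BJ)/def2-SVP in the gas phase came out 28.0 kcal/mol too low.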